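Let us start with what sits around the reacting atoms. In `C=CC[N+:8](=[CH2:7])[O-:5]` the carbon end C7 is a bare methylene, O5 carries the formal negative charge, and N8 between them bears the allyl group. In `C[C:4]#[C:2]Br` the alkyne carbon C4 carries a methyl group and C2 carries the bromine. As drawn, C7-C4 forms and O5-C2 forms, and the outcome is the ring in `C=CCN1CC(C)=C(Br)O1`. At the transition state the reacting atoms make a ring of five.

What would one say from the structures alone? The forecaster reasoned that the methylene end is small and open, and that the allyl group would do little. It thought that the methyl group and the bromine would get in each other's way somewhat at the transition structure. The forecaster judged the alkyne to lack a strongly withdrawing group, so it expected a barrier usual for a plain alkyne of this kind. The reaction energy was expected to be strongly negative, since the forecaster reasoned that two new sigma bonds would be bought with pi bonds.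

Now we need energies, so we fix our convention: the level is ωB97M-V/def2-TZVP//B3LYP-D3(BJ)/def2-SVP in the gas phase and the energies are given in electronic energy, unless something else is named; a barrier is counted from the separated molecules. For this saddle point we write on the board a 14.2 kcal/mol barrier in electronic energy above the separated molecules at ωB97M-V/def2-TZVP//B3LYP-D3(BJ)/def2-SVP in the gas phase. On the height of the climb, the blind forecast of 19.0 kcal/mol for the barrier in electronic energy above the separated molecules at ωB97M-V/def2-TZVP//B3LYP-D3(BJ)/def2-SVP in the gas phase lies 4.8 kcal/mol over the calculated value. Across to the product side we have a reaction energy of -54.3 kcal/mol in electronic energy between the separate, relaxed molecules of the two sides at ωB97M-V/def2-TZVP//B3LYP-D3(BJ)/def2-SVP in the gas phase. The blind forecast of -42.0 kcal/mol for the reaction energy in electronic energy between the separate, relaxed molecules of the two sides at ωB97M-V/def2-TZVP//B3LYP-D3(BJ)/def2-SVP in the gas phase lies 12.3 kcal/mol over the calculated value.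

From where do we count? The two partners can meet in a complex, and from there the same saddle point shows a 17.6 kcal/mol barrier in electronic energy above the complex of the two partners at ωB97M-V/def2-TZVP//B3LYP-D3(BJ)/def2-SVP in the gas phase.

Then we keep the geometries and change the level: on the geometries optimised at B3LYP-D3(BJ)/def2-SVP, the saddle point's and those of the minima on both sides, the barrier in electronic energy above the separated molecules in the gas phase comes to 9.5 kcal/mol at B3LYP-D3(BJ)/def2-SVP, 15.5 kcal/mol at M06-2X/def2-TZVP, 12.6 kcal/mol at ωB97X-D/def2-SVP and 14.2 kcal/mol at ωB97M-V/def2-TZVP. Against the geometry's own level, going from B3LYP-D3(BJ)/def2-SVP to M06-2X/def2-TZVP//B3LYP-D3(BJ)/def2-SVP, in electronic energy in the gas phase, raises the barrier, counted from the separated molecules, by 6.0 kcal/mol. Likewise, going from B3LYP-D3(BJ)/def2-SVP to ωB97X-D/def2-SVP//B3LYP-D3(BJ)/def2-SVP, in electronic energy in the gas phase, raises the barrier, counted from the separated molecules, by 3.1 kcal/mol.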